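Which bonds change in the step `[CH3:4][OH:7].CC(C)(c1ccccc1F)[CH:6]=[O:8]>>[CH2:4]=[O:7].CC(C)(c1ccccc1F)[CH2:6][OH:8]`, and how high is its barrier?

Two bonds have to be made, H4-C6 and H7-O8, and two have to be broken, H4-C4 and O7-H7. Two further bonds change their order: C4-O7 rises to a double bond and C6-O8 drops to a single bond. All six changes belong to the same step.

The partners are the alcohol `[CH3:4][OH:7]` and the aldehyde `CC(C)([CH:6]=[O:8])c1ccccc1F`. In the alcohol, C4 carries three hydrogens, H4 among them, and O7 carries H7. In the aldehyde, C6 carries one hydrogen and is doubly bonded to O8. Its other neighbour is a quaternary carbon with two methyl groups and a benzene ring. The fluorine stands on the ring carbon next to the one attached to that quaternary carbon. No bond of this side chain stands among those that change.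

Now the arrow, atom by atom. H4 leaves C4 and ends on C6, so C6 carries two hydrogens in the product. H7 leaves O7 and ends on O8, so O8 becomes a hydroxyl oxygen. C4 is left with two hydrogens, and with O7 it makes formaldehyde, `C=O`. The aldehyde has become the primary alcohol `CC(C)(CO)c1ccccc1F`. The step is thus a transfer of two hydrogens from an alcohol to an aldehyde, and each side of the arrow holds one carbon-oxygen double bond and one hydroxyl group.

What remains is the height of the barrier for this transfer.

Each number in a solvent rests on single points at the gas-phase geometries, in electronic energy at B3LYP-D3(BJ)/def2-SVP, and is set against the gas phase; the barrier is counted from the complex of the two partners; up to 0.5 kcal/mol counts as about the same.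

The calculation finds a barrier of 32.9 kcal/mol in the gas phase for this step.

With the conductor-like model, acetonitrile raises the barrier by 0.8 kcal/mol; toluene raises it by 0.5 kcal/mol: the second counts as about the same as in the gas phase.

C6 stays bonded to the quaternary carbon on both sides of the arrow.

With SMD, acetonitrile raises the barrier by 0.4 kcal/mol; toluene raises it by 0.2 kcal/mol: both count as about the same as in the gas phase.

The conductor-like model and SMD lie within 0.5 kcal/mol of each other in the barrier, for each solvent.

By charge is meant the IAO charge.

The named atoms are C4, O7, H4 and H7 of the starting alcohol and C6 and O8 of the aldehyde group, and at them H4-C6 and H7-O8 form, H4-C4 and O7-H7 break, C4-O7 rises to a double bond and C6-O8 drops to a single bond.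

At the transition state the named atoms bear 0.30 e less charge, signs aside, than at the reactant end of the path.

In every 100 steps computed alike whose named atoms bear over 0.10 e less charge, signs aside, at the transition state, acetonitrile in the conductor-like model lowers the barrier in 30, raises it in 35 and leaves it about the same in 35: this step belongs to the 35 with the higher barrier; in SMD acetonitrile leaves this step's barrier about the same.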